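Student: Can you walk me through what happens when these two molecules react, and where the top of the climb lies?

Tutor: Gladly, and we start from the drawing, since everything else grows out of it. Here is the reaction: `COC(=O)C[N+:2](=[CH2:1])[O-:7].CNC(=O)[CH:5]=[CH2:6]>>CNC(=O)[C@@H:5]1[O:7][N:2](CC(=O)OC)[CH2:1][CH2:6]1`. Take the first molecule. C1 is a bare methylene end, double-bonded to N2. N2 carries a formal plus charge and holds O7, which carries a formal minus charge. N2 also bears a side chain, a methylene group joined to the methyl ester group. Now the second molecule. C6 is again a bare methylene end, double-bonded to C5, and C5 bears the methylcarbamoyl group.

As drawn, from left to right, this step is a 1,3-dipolar cycloaddition of a nitrone to an alkene.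

Compare the two sides of the arrow. In the product C1 is joined to C6 and O7 is joined to C5, so two bonds form, C1-C6 and O7-C5, and a five-membered ring closes through N2. C1-N2 drops to a single bond, and C6-C5 drops to a single bond. The formal charges on N2 and O7 are gone from the product, and C5 now carries O7, C6, the methylcarbamoyl group and one hydrogen. The ester group and the amide group are drawn alike on both sides. The transition state in this calculation is endo, with the amide carbonyl group s-cis to the reacting C6-C5 double bond.

The drawing tells us which bonds change, and it leaves the energies and the timing open, so we need the calculation for those. For the energies ahead, unless something else is named, barriers are counted from the complex of the two partners and given in electronic energy, in the gas phase, at B3LYP-D3(BJ)/def2-SVP. For the bonds, charges are IAO charges and bond orders are Wiberg bond orders in the IAO basis.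

Let us follow the path from the reactant end. Where does the transition state lie? The transition state is reached at 45% of the stretch of the path in which the bonds change. Turn to C1-C6 and O7-C5 at this saddle point: the point at 45% of the stretch of the path in which the bonds change has an electronic energy at B3LYP-D3(BJ)/def2-SVP in the gas phase of 10.1 kcal/mol above the complex of the two partners, with 2.04 Å for C1-C6 (bond order 0.48), 2.25 Å for O7-C5 (0.28). The climb to it comes out as a 10.1 kcal/mol barrier at B3LYP-D3(BJ)/def2-SVP in the gas phase, in electronic energy, above the complex of the two partners. A second level gives a 14.5 kcal/mol barrier at ωB97M-V/def2-TZVP//B3LYP-D3(BJ)/def2-SVP in the gas phase, in electronic energy, above the complex of the two partners.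

How far have the two forming bonds come at this saddle point? Early or late is judged here by the bond orders: on average the two forming bonds have come 38% of their way at the transition state (early under 40%, late over 60%), which makes it early; the place on the way, in per cent of the stretch, is a second measure. Which of the two has come further? At the transition state, C1-C6 is further along than O7-C5. And over the whole stretch, do the bonds change together or one after the other? Along the path O7-C5 lags behind C1-C6. Bond by bond, C1-C6 is half changed at 46% of the stretch of the path in which the bonds change, and O7-C5 is half changed at 65% of that stretch. The path runs in one stage.

Now take C1-C6 and O7-C5 once more, on the far side of the saddle point: the point at 98% of the stretch of the path in which the bonds change has an electronic energy at B3LYP-D3(BJ)/def2-SVP in the gas phase of 15.0 kcal/mol below the complex of the two partners, with 1.56 Å for C1-C6 (bond order 0.96), 1.58 Å for O7-C5 (0.84). The point at 98% of that stretch is not the path's end: its energy stands 10.4 kcal/mol above the minimum at the product end of the path. For the whole step the calculation finds a reaction energy of -25.4 kcal/mol at B3LYP-D3(BJ)/def2-SVP in the gas phase, in electronic energy, between the minima at the two ends of the path.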